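`CNC(=O)[N:6]([CH3:5])[CH3:9]`

Question: for the loss of molecular hydrogen from the two methyl groups on N6 of `CNC(=O)N(C)C`, how high is the barrier, how long are the changing bonds at the transition state, and where along the path does that transition state lie?

On seeing the structures, the forecaster thought of a single event in which two hydrogen atoms leave two carbon atoms on one nitrogen and join each other. The drawn reaction is `CNC(=O)[N:6]([CH3:5])[CH3:9]>>CNC(=O)[N+:6]([CH2-:5])=[CH2:9].[H][H]`. Reading it off: C5 and C9 are both methyl carbons bonded to N6, and N6 also carries the carbonyl carbon of the urea. H5 sits on C5 and H9 sits on C9. The bond C5-H5 breaks, the bond C9-H9 breaks, and the bond H5-H9 forms. What remains is `[CH2:9]=[N+:6]([CH2-:5])C(=O)NC`, drawn with a positive formal charge on N6 and a negative formal charge on C5, beside `[H][H]`. The reacting atoms H5, C5, N6, C9 and H9 close a ring of five atoms at the transition state.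

The forecaster reasoned that the negative carbon of the product would have only the neighbouring positive nitrogen to steady it. It thought the carbonyl group would compete for the nitrogen lone pair, and it expected no help from the methylamino side. The forecaster argued that two strong bonds from carbon to hydrogen would have to give way at once, and that the two hydrogen atoms would have to find each other across a cramped arrangement with poor overlap. The forecaster concluded that the product side should be costly, and that the climb toward it should be of the same kind. The forecaster inferred that the saddle point should lie toward the costly side of the path. It therefore expected the bond from C5 to H5 to be stretched well past its normal length at the saddle point, and it expected the two hydrogen atoms to stand only slightly further apart than in free hydrogen.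

Now the calculation, geometry before energy. The starting structure has a C5-H5 distance of 1.10 Å at the reactant end of the path and a C9-H9 distance of 1.10 Å. The saddle point shows lengths of 0.88 Å for H5-H9 and 1.81 Å for C5-H5 and 1.81 Å for C9-H9 at the transition state. Once the hydrogen molecule is free, the calculation gives an H5-H9 distance of 0.77 Å at the product end of the path. For the two methyl groups set side by side, C5-H5 at the transition state, 1.81 Å, and C9-H9, 1.81 Å, are about the same.

How far has each bond gone? A word on terms: by bond order is meant the Wiberg bond order in the IAO basis, by charge the IAO charge, at B3LYP-D3(BJ)/def2-SVP. The calculation gives an H5-H9 bond order of 0.69 at the transition state, and for the two bonds from carbon to hydrogen, the bond order of C5-H5 at the transition state, 0.26, and that of C9-H9, 0.26, are about the same. The bonds from nitrogen to the two carbons take part as well, with an N6-C5 bond order of 1.30 at the transition state and an N6-C9 bond order of 1.26. Expressed as progress, on average the three forming and breaking bonds stand at 73% of their change in bond order. As for the course of the event, the path has a single stage, and at the transition state, H5-H9, C5-H5 and C9-H9 are about equally far along. The calculation also gives a synchronicity of 0.98 at the transition state. The charges speak to the two departing hydrogen atoms: the calculation gives H5 with a charge of 0.12 e at the reactant end of the path and H9 with a charge of 0.14 e. At the saddle point it gives H5 with a charge of -0.03 e at the transition state and C9 with a charge of -0.33 e.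

The energies need a convention: unless something else is named, an energy here is an electronic energy at ωB97M-V/def2-TZVP on geometries from B3LYP-D3(BJ)/def2-SVP in the gas phase, and a barrier is counted from the minimum at the reactant end of the path. The calculation gives an 83.6 kcal/mol barrier in electronic energy above the minimum at the reactant end of the path at ωB97M-V/def2-TZVP//B3LYP-D3(BJ)/def2-SVP in the gas phase. The end of the path lies at a reaction energy of 75.2 kcal/mol in electronic energy between the minima at the two ends of the path at ωB97M-V/def2-TZVP//B3LYP-D3(BJ)/def2-SVP in the gas phase. How does the choice of functional bear on the climb? Here on this one geometry the barrier in electronic energy above the minimum at the reactant end of the path in the gas phase comes to 77.4 kcal/mol at B3LYP-D3(BJ)/def2-SVP, 83.6 kcal/mol at M06-2X/def2-TZVP and 83.6 kcal/mol at ωB97M-V/def2-TZVP.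

The verdicts follow, guess by guess. On the height of the climb, the blind forecast of 108.0 kcal/mol for the barrier in electronic energy above the minimum at the reactant end of the path at ωB97M-V/def2-TZVP//B3LYP-D3(BJ)/def2-SVP in the gas phase came out 24.4 kcal/mol too high. On the separation of the two hydrogen atoms, the blind forecast of 0.90 Å for H5-H9 at the transition state came out 0.02 Å too long, which counts as a hit. On the stretched bond at C5, the forecast of 1.60 Å for C5-H5 came out 0.21 Å too short. On the place of the saddle point along the path, the blind forecast that the transition state would be late holds: this is a late transition state.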